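Student: How high is the barrier for this cycloaddition, and what does each of the other levels say for it?

Tutor: Start with the two molecules as drawn. In `Clc1ccccc1[C:1]#[N+:6][O-:9]` the carbon C1 carries the chlorophenyl ring, with the chlorine next to the point of attachment; C1 is joined to N6, which bears the formal positive charge, and N6 is joined to O9, which bears the formal negative charge. In `C[C:7](F)=[CH2:3]` the alkene carbon C7 holds a methyl group and a fluorine, while C3 is a plain methylene end. The product is `C[C@@:7]1(F)[C:1](c2ccccc2Cl)=[N:6][O:9][CH2:3]1`. Two new bonds appear: C1-C7 forms and O9-C3 forms. The bond C1-N6 drops to a double bond, and C7-C3 drops to a single bond. C7 ends up with four different neighbours: the methyl group, the fluorine, C1 and C3. At the saddle point the reacting atoms form a ring of five atoms.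

What do we count the barrier from, and at which level were the geometries found? Here is the convention: the level is B3LYP-D3(BJ)/def2-SVP in the gas phase and the energies are given in electronic energy, unless something else is named; a barrier is counted from the separated molecules. For the geometry's own level the result is a barrier of 13.7 kcal/mol in electronic energy above the separated molecules at B3LYP-D3(BJ)/def2-SVP in the gas phase, and the step ends with a reaction energy in electronic energy between the separate, relaxed molecules of the two sides at B3LYP-D3(BJ)/def2-SVP in the gas phase that comes to -37.5 kcal/mol.

What does the dispersion term contribute? With that term left out, a single point has a barrier of 22.0 kcal/mol in electronic energy above the separated molecules at B3LYP/def2-SVP//B3LYP-D3(BJ)/def2-SVP in the gas phase. In the calculation, at B3LYP-D3(BJ)/def2-SVP, in electronic energy, the D3(BJ) dispersion term lowers the barrier, counted from the separated molecules, by 8.3 kcal/mol.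

Next comes the level that keeps the basis set of the geometry. Here, in electronic energy in the gas phase, the change from B3LYP-D3(BJ)/def2-SVP to PBE0-D3(BJ)/def2-SVP//B3LYP-D3(BJ)/def2-SVP moves the barrier, counted from the separated molecules, by 0.6 kcal/mol, which counts as about the same.

Then the two levels that share another basis set. For one of them, in electronic energy in the gas phase, the change from B3LYP-D3(BJ)/def2-SVP to ωB97X-D/6-311+G(d,p)//B3LYP-D3(BJ)/def2-SVP raises the barrier, counted from the separated molecules, by 4.8 kcal/mol. The other yields a barrier of 18.9 kcal/mol in electronic energy above the separated molecules at M06-2X/6-311+G(d,p)//B3LYP-D3(BJ)/def2-SVP in the gas phase, and its reaction energy appears as a reaction energy in electronic energy between the separate, relaxed molecules of the two sides at M06-2X/6-311+G(d,p)//B3LYP-D3(BJ)/def2-SVP in the gas phase that comes to -43.2 kcal/mol.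

What does the remaining level give? The single point there has a barrier of 21.9 kcal/mol in electronic energy above the separated molecules at M06-2X/def2-TZVP//B3LYP-D3(BJ)/def2-SVP in the gas phase. Against the geometry's own level, in electronic energy in the gas phase, the change from B3LYP-D3(BJ)/def2-SVP to M06-2X/def2-TZVP//B3LYP-D3(BJ)/def2-SVP raises the barrier, counted from the separated molecules, by 8.2 kcal/mol.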